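Note to self, read the groups off first: in `CC(=O)/[CH:4]=[N+:9](\C)[CH2-:8].C[CH:5]=[CH2:1]>>CC(=O)[C@@H:4]1[N:9](C)[CH2:8][CH2:1][C@H:5]1C` an acetyl group sits on C4, a methyl group on N9 and another on C5, while C8 and C1 are bare methylene ends. The step drawn here, read from left to right, is a 1,3-dipolar cycloaddition of an azomethine ylide to an alkene. On the left, `[CH2-:8]/[N+:9](C)=[CH:4]/C(C)=O` is the ylide: an open chain with a carbon-nitrogen double bond at the acetyl-bearing C4, a formal positive charge on N9 and a formal negative charge on C8. Its partner `[CH2:1]=[CH:5]C` is propene, with its double bond between C5 and C1. On the right stands one molecule, `CC(=O)[C@H:4]1[C@H:5](C)[CH2:1][CH2:8][N:9]1C`, carrying no formal charges, and its ring is five-membered, with one nitrogen and four carbons. Two bonds are new there: C4-C5 forms, joining the acetyl-bearing carbon to the methyl-bearing carbon, and C8-C1 forms, joining the two methylene ends. C5-C1 drops to a single bond. The carbon-nitrogen double bond at C4 is likewise drawn single on the right. No atom leaves either molecule, and no bond is drawn as broken. C4 and C5 are stereocentres in the product, each drawn with a defined configuration, and they are neighbours in the ring. Both reaction energies are taken between the separate, relaxed molecules of the two sides, the reactant side's energy being taken off the product side's; the class is one in which two molecules become one; everything here is at B3LYP-D3(BJ)/def2-SVP in the gas phase, the geometries and harmonic frequencies too; 298.15 K, every species an ideal gas at 1 atm. In electronic energy the reaction energy is -53.7 kcal/mol, in free energy -35.7 kcal/mol: this step's correction comes to +18.0 kcal/mol. By itself the entropy term is +14.3 kcal/mol: of two molecules' translation and rotation only one molecule's is left in the product; zero-point energy and thermal enthalpy make up the other +3.7 kcal/mol of the correction. Whatever the class, over 22,021 computed steps in which two molecules become one, the largest with 28 non-hydrogen atoms, around a median of +18.1 kcal/mol, four in five of the corrections lie from +16.1 kcal/mol to +19.7 kcal/mol; so a step of no known class is estimated by its electronic reaction energy plus 18.1 kcal/mol, with 2.0 kcal/mol as the margin. That count is mostly of cycloadditions, though, and a whole class of any kind can lie outside its margin, often at about 15 kcal/mol. The 449 steps counted for this class have their median correction at +18.7 kcal/mol, and four in five of the corrections lie between +17.6 kcal/mol and +19.7 kcal/mol; the step told here stands inside that range. For a further step of the class: add 18.7 kcal/mol to its electronic reaction energy to obtain the one in free energy; margin 1.1 kcal/mol, as far as that range reaches from the median; the two margins come from how far the corrections scatter; the error of the level itself is in neither. The coarser rule, worked on this step, gives -35.6 kcal/mol where the calculation has -35.7 kcal/mol: 0.1 kcal/mol apart, inside the coarser rule's margin of 2.0 kcal/mol. By the class's rule the estimate is -53.7 kcal/mol plus 18.7 kcal/mol, or -35.0 kcal/mol: a gap of 0.7 kcal/mol to the computed -35.7 kcal/mol, inside that rule's margin of 1.1 kcal/mol; on this step the rule by the count of molecules is the closer of the two.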